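In `C[C:2]([CH3:4])=[C:5](C)[C:6](c1cc(F)cc(F)c1)=[O:8]>>C[C:2](=[CH2:4])/[C:5](C)=[C:6](/c1cc(F)cc(F)c1)[OH:8]`, C2 on the left carries two methyl groups, and one of them is C4, which bears H4. C2 is double-bonded to C5, which carries a third methyl group. C6 stands next to C5, with a difluorophenyl ring and the carbonyl oxygen O8 on it. On the right, O8 carries the former H4 as a hydroxyl group.

H4-C4 breaks and H4-O8 forms. As drawn, C4-C2 rises to a double bond and C5-C6 rises to a double bond, while C2-C5 drops to a single bond and C6-O8 drops to a single bond. As drawn, from left to right, this step is a [1,5] sigmatropic shift of hydrogen from a methyl group, cis to the carbonyl group, to the oxygen of an enone or enal, giving a dienol.

What should the structures lead one to expect? The forecaster reasoned that a strong carbon-hydrogen bond would have to break for an oxygen it judged only a modest acceptor. It argued that the carbonyl pi bond would be given up for a weaker carbon-carbon pi bond. It thought the methyl groups on C2 and C5 would raise the barrier further. It thought the difluorophenyl ring would make O8 a slightly poorer acceptor. The forecaster reasoned that the dienol would be less stable than the ketone. It expected that to push the transition state toward the product side, with the transition state late. The forecaster concluded that C4 and O8 would share H4 throughout the crossing. It expected the two bonds at H4 to change together, along a path in one stage.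

Two conventions come in here. Unless something else is named, an energy here is an electronic energy at B3LYP-D3(BJ)/def2-SVP in the gas phase and a barrier is counted from the minimum at the reactant end of the path. By bond order is meant the Wiberg bond order in the IAO basis, by charge the IAO charge.

The atom to watch on the climb is H4, between C4 and O8. 24% into the stretch of the path in which the bonds change, the electronic energy at B3LYP-D3(BJ)/def2-SVP in the gas phase stands at 18.3 kcal/mol above the minimum at the reactant end of the path; H4-O8 is 1.59 Å long (bond order 0.12), H4-C4 is 1.13 Å long (0.79).

Where on the way does the transition state lie? The transition state is reached at 45% of the stretch of the path in which the bonds change. The blind forecast that the transition state would be late does not hold: the two forming and breaking bonds have made 53% of their change in bond order at the transition state, on average: by that measure (under 40% early, over 60% late) it is central; where it lies on the way, in per cent of the stretch, is another measure.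

How high is the barrier at that saddle point? The calculation gives a 31.8 kcal/mol barrier in electronic energy above the minimum at the reactant end of the path at ωB97M-V/def2-TZVP//B3LYP-D3(BJ)/def2-SVP in the gas phase. Beside it stands a 28.0 kcal/mol barrier in electronic energy above the minimum at the reactant end of the path at B3LYP-D3(BJ)/def2-SVP in the gas phase. The blind forecast of 44.0 kcal/mol for the barrier in electronic energy above the minimum at the reactant end of the path at B3LYP-D3(BJ)/def2-SVP in the gas phase proved 16.0 kcal/mol too high.

How do H4-C4 and H4-O8 compare at the saddle point? At the transition state, H4-C4 and H4-O8 are about equally far along. As for the sequence along the path, the blind forecast that the two bonds would change together along the path is left without a verdict here. The forecast that the path would run in one stage holds: along the path the bonds change in one stage.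

Look again at H4, between C4 and O8. 51% into the stretch of the path in which the bonds change, the electronic energy at B3LYP-D3(BJ)/def2-SVP in the gas phase stands at 26.7 kcal/mol above the minimum at the reactant end of the path; H4-O8 is 1.15 Å long (bond order 0.52), H4-C4 is 1.46 Å long (0.32).

From the point at 51% of that stretch the energy has 15.9 kcal/mol yet to fall to the minimum at the product end of the path. The step has a 10.8 kcal/mol reaction energy in electronic energy between the minima at the two ends of the path at B3LYP-D3(BJ)/def2-SVP in the gas phase.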